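Look at what sits on the reacting atoms in `C[CH:8]=[N+:6]=[N-:9].c1ccc(CC[C:2]#[CH:3])cc1>>C[C@@H:8]1[N:6]=[N:9][CH:3]=[C:2]1CCc1ccccc1`. On the left, C8 carries one methyl group and one hydrogen and is joined to N6, which has the positive formal charge; N6 is joined to N9, which has the negative one. In the alkyne, C3 is the terminal carbon and carries a hydrogen, while C2 carries a two-carbon chain that ends in a phenyl ring. On the right, two bonds form, C8-C2 and N9-C3, and a five-membered ring closes. The methyl group and the chain now stand on neighbouring ring atoms, C8 and C2. C8-N6 drops to a single bond, and C2-C3, drawn triple on the left, stands double on the right.

The step drawn here, read from left to right, is a 1,3-dipolar cycloaddition of a diazo compound to an alkyne.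

The calculation located the saddle point and the minima on both sides at B3LYP-D3(BJ)/def2-SVP. Single points at M06-2X/6-31G(d) and M06-2X/6-311+G(d,p) use those same geometries. A chemist planning this step has three plain questions. How high is the barrier at each level? What reaction energy does each level give? How far apart do the levels put the barrier?

For what comes next, unless the sentence names something else, read every energy as electronic energy at B3LYP-D3(BJ)/def2-SVP in the gas phase and every barrier as measured from the separated molecules. The level of the geometry gives a barrier that comes to 12.4 kcal/mol above the separated molecules, in electronic energy at B3LYP-D3(BJ)/def2-SVP in the gas phase. One single point returns a barrier that comes to 13.9 kcal/mol above the separated molecules, in electronic energy at M06-2X/6-31G(d)//B3LYP-D3(BJ)/def2-SVP in the gas phase. The other single point returns a barrier that comes to 15.0 kcal/mol above the separated molecules, in electronic energy at M06-2X/6-311+G(d,p)//B3LYP-D3(BJ)/def2-SVP in the gas phase.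

Now the whole step, from the two starting molecules to the ring. The level of the geometry gives a reaction energy of -55.7 kcal/mol between the separate, relaxed molecules of the two sides, in electronic energy at B3LYP-D3(BJ)/def2-SVP in the gas phase. One single point returns a reaction energy of -61.4 kcal/mol between the separate, relaxed molecules of the two sides, in electronic energy at M06-2X/6-31G(d)//B3LYP-D3(BJ)/def2-SVP in the gas phase. The other single point returns a reaction energy of -56.1 kcal/mol between the separate, relaxed molecules of the two sides, in electronic energy at M06-2X/6-311+G(d,p)//B3LYP-D3(BJ)/def2-SVP in the gas phase.

That leaves the shifts in the barrier, taken in the same order. For the single point with the first basis set, going from B3LYP-D3(BJ)/def2-SVP to M06-2X/6-31G(d)//B3LYP-D3(BJ)/def2-SVP, in electronic energy in the gas phase, raises the barrier, counted from the separated molecules, by 1.5 kcal/mol. For the remaining single point, going from B3LYP-D3(BJ)/def2-SVP to M06-2X/6-311+G(d,p)//B3LYP-D3(BJ)/def2-SVP, in electronic energy in the gas phase, raises the barrier, counted from the separated molecules, by 2.6 kcal/mol.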